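`CC(=O)/[CH:2]=[S+:8]/[O-:1].C[C:9]#[C:6]c1ccoc1`

The bonds we have to make are C2-C6 and O1-C9, and we put them on the board in the reaction as drawn: `CC(=O)/[CH:2]=[S+:8]/[O-:1].C[C:9]#[C:6]c1ccoc1>>CC(=O)[C@@H:2]1[S:8][O:1][C:9](C)=[C:6]1c1ccoc1`. No bond is drawn as breaking outright, yet two others do change on the way across. C2-S8 drops to a single bond, and C6-C9 is triple on the left and double on the right.

Let us take the left side slowly. In the sulfine the atoms run C2, S8, O1: C2 carries a hydrogen and the acetyl group and is double-bonded to S8, S8 bears a formal plus charge, and O1 bears a formal minus charge. In the alkyne, C9 carries the methyl group and C6 carries the furan ring. Now the right side. We walk round the new ring and count five atoms: C2, S8, O1, C9, C6, and back to C2. C2 keeps its hydrogen and its acetyl group, and the oxygen of that acetyl group stays outside the ring.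

The step drawn here, read from left to right, is a 1,3-dipolar cycloaddition of a sulfine (a thiocarbonyl oxide) to an alkyne. This sulfine has two forms, and this step starts from the one with the larger group on carbon across from the oxygen; its barrier and reaction energy count from that form alone.

We fix our terms now, while the board is still free of heights. Unless the sentence names something else, read every energy as electronic energy at B3LYP-D3(BJ)/def2-SVP in the gas phase and every barrier as measured from the complex of the two partners. By bond order is meant the Wiberg bond order in the IAO basis. The path runs in one stage.

Our eyes go to C2 and C6, and to O1 and C9. Where does the transition state lie? The transition state is reached at 38% of the stretch of the path in which the bonds change. How far apart do those atoms stand there, and what is the energy? In the calculation, 38% into the stretch of the path in which the bonds change, the electronic energy at B3LYP-D3(BJ)/def2-SVP in the gas phase stands at 22.7 kcal/mol above the complex of the two partners; C2-C6 is 2.31 Å long (bond order 0.30), O1-C9 is 2.08 Å long (0.32). As for its shape, the reacting atoms form a ring of five atoms, and the carbonyl group on C2 is s-trans, with its oxygen on the side of its bond to C2 away from the double bond C2-S8.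

How much of the change in bond order have C2-C6 and O1-C9 made at that point? The two forming bonds have made 30% of their change in bond order at the transition state, on average: by that measure (under 40% early, over 60% late) it is early; where it lies on the way, in per cent of the stretch, is another measure.

How high is the barrier for this step? The calculation gives a barrier of 22.7 kcal/mol in electronic energy above the complex of the two partners at B3LYP-D3(BJ)/def2-SVP in the gas phase. Beside it stands a barrier of 30.4 kcal/mol in electronic energy above the complex of the two partners at ωB97M-V/def2-TZVP//B3LYP-D3(BJ)/def2-SVP in the gas phase.

We stay with C2-C6 and O1-C9 and move on along the path. 100% into the stretch of the path in which the bonds change, the electronic energy at B3LYP-D3(BJ)/def2-SVP in the gas phase stands at 30.4 kcal/mol below the complex of the two partners; C2-C6 is 1.61 Å long (bond order 0.93), O1-C9 is 1.40 Å long (1.02). The point at 100% of that stretch is not the path's end: its energy stands 22.5 kcal/mol above the minimum at the product end of the path. For the whole step we have a reaction energy that comes to -52.9 kcal/mol in electronic energy between the minima at the two ends of the path at B3LYP-D3(BJ)/def2-SVP in the gas phase. The def2-SVP basis is too small for the bonds of oxidised sulfur. B3LYP-D3(BJ)/def2-SVP puts this step's reaction energy too low: on the same geometries ωB97M-V/def2-TZVP gives -46.2 kcal/mol.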